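Student: How far is the barrier of this step corrected, and what margin do I keep on a further step of its class?

Tutor: The step as drawn is `C[O:7][C:5](O)(O)[CH2:4][O:3]N>>C[O:7][CH2:4][C:5](O)(O)[O:3]N`. In this step two carbon-oxygen bonds form and two carbon-oxygen bonds break; the steps of its class, steps that start from one molecule, taken from two public data sets and computed anew, all share this pattern of bonds between the same elements. In the steps of one class the same bonds change and the same ones share an atom; the members have at most 9 non-hydrogen atoms.

Look at the reactant, an open chain with no ring and no formal charge. C5 carries three oxygen atoms: two in hydroxyl groups and O7, which bears a methyl group, making a methoxy group. The neighbouring carbon, C4, is a methylene carbon bonded to C5 and O3. O3 bears an amino group, making an aminooxy group on C4. The reacting atoms are therefore the two adjacent carbons and the oxygen atom that each one holds. C5-O7 breaks, and C4-O3 breaks. C5-O3 forms, and C4-O7 forms. At the saddle point, C4, C5, O3 and O7 make up a ring of four atoms. In the product, the methylene carbon C4 bears the methoxy group through the new C4-O7 bond, and C5 now bears the aminooxy group through the new C5-O3 bond, beside its two hydroxyl groups.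

The two barriers are taken from the minimum at the reactant end of the path; one level serves throughout, B3LYP-D3(BJ)/def2-SVP in the gas phase, for geometries and harmonic frequencies too; in this class one molecule passes through the saddle point. At absolute zero the vibrations still hold energy, the zero-point energy; its change up to the saddle point corrects the electronic barrier. This step's barrier: 73.9 kcal/mol in electronic energy, 70.6 kcal/mol with zero-point energy; the correction is -3.3 kcal/mol. Among 127 steps of this class the correction runs from -4.2 kcal/mol to -2.8 kcal/mol in four cases of five, with -3.4 kcal/mol as its median; the step told here lies inside that range. An estimate for a further step of the class: its electronic barrier with 3.4 kcal/mol taken off, give or take 0.8 kcal/mol; at least four counted steps in five bear that out. What the median correction gives here, 70.5 kcal/mol, misses the computed 70.6 kcal/mol by 0.1 kcal/mol: inside the margin.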